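What the forecaster could see was the drawing of the two molecules, the bonds that change, the level and the medium. It had no number from the calculation in front of it: no barrier, no length, no bond order. The step as drawn runs `[BH3-:5][NH3+:4].C/[CH:3]=[N:9]/c1ccc(OC(F)(F)F)cc1>>[BH2:5][NH2:4].C[CH2:3][NH:9]c1ccc(OC(F)(F)F)cc1`. As drawn, from left to right, this step is a transfer of two hydrogens from an amine borane to an imine. Partner A is `[BH3-:5][NH3+:4]`, which bears H4, H5, N4 and B5, and partner B is `C/[CH:3]=[N:9]/c1ccc(OC(F)(F)F)cc1`, which bears C3 and N9.

Start with the drawing, the way one would read any reaction scheme. In partner A, H4 sits on N4 and H5 sits on B5, and the drawing puts a formal positive charge on N4 and a formal negative charge on B5. Partner B has a double bond between C3 and N9. A methyl group stands on C3, and N9 bears a benzene ring with the trifluoromethoxy group in the para position. Two bonds form, H4-N9 and H5-C3, and two break, H4-N4 and B5-H5. The C3-N9 bond drops to a single bond. On the right-hand side partner A has parted with both hydrogens and remains as `BN`, and partner B has become the amine `CCNc1ccc(OC(F)(F)F)cc1`.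

The forecaster pictured both hydrogens moving in one cyclic event. The forecaster reasoned that the ring and its trifluoromethoxy group would draw electron density away from N9. That should leave C3 a good hydride acceptor and N9 a poor proton acceptor. In the forecaster's view the hydride should move ahead of the proton. At the saddle point H5 would stand moderately close to C3, and H4 would sit farther from N9. The forecaster argued that the new carbon-hydrogen and nitrogen-hydrogen bonds should be stronger than the bonds lost, so the step should release energy. The forecaster concluded that the transition state would be central. The forecaster reasoned that the electron-poor ring would bring the barrier down from what comparable steps on imines would need in the gas phase.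

Now the calculation. It locates a saddle point with a single imaginary frequency of 956i cm-1. Along the path the bonds change in one stage.

Take the hydrogen going to carbon. The optimised structure has an H5-C3 distance of 1.40 Å at the transition state, against an H5-C3 distance of 1.10 Å at the product end of the path. The blind forecast of 1.50 Å for H5-C3 at the transition state was 0.10 Å too long, which counts as a hit. For the hydrogen going to nitrogen, the saddle point has an H4-N9 distance of 1.43 Å, against an H4-N9 distance of 1.02 Å at the product end of the path. The blind forecast of 1.62 Å for H4-N9 at the transition state was 0.19 Å too long.

The breaking bonds come next. On the nitrogen of partner A the path opens with an H4-N4 distance of 1.04 Å at the reactant end of the path, against an H4-N4 distance of 1.18 Å at the transition state. Over at boron it opens with a B5-H5 distance of 1.23 Å at the reactant end of the path, against a B5-H5 distance of 1.39 Å at the transition state.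

Lengths alone leave open where the saddle point lies along the path, and bond orders speak to that. By bond order is meant the Wiberg bond order in the IAO basis, by charge the IAO charge, at B3LYP-D3(BJ)/def2-SVP. The forming bonds show H5-C3 with a bond order of 0.43 at the transition state and H4-N9 with a bond order of 0.32. The breaking bonds show B5-H5 with a bond order of 0.51 and H4-N4 with a bond order of 0.57. The links between the heavy atoms show C3-N9 with a bond order of 1.34 and B5-N4 with a bond order of 0.93. Put as progress, H5-C3 stands at 45% of its change in bond order, while H4-N9 stands at 30% of its change in bond order. On the breaking side, B5-H5 stands at 48% of its change in bond order, while H4-N4 stands at 31% of its change in bond order. The four forming and breaking bonds have made 39% of their change in bond order on average. The blind forecast that the transition state would be central does not hold: the saddle point is early.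

Charge moves between the two molecules as well: partner A has given up 0.21 e of charge at the transition state, and partner B has taken up 0.21 e of charge at the transition state. The orbitals of the separate partners place the HOMO of partner A at -7.4 eV at B3LYP-D3(BJ)/def2-SVP and the LUMO of partner B at -1.3 eV at B3LYP-D3(BJ)/def2-SVP. The gap from the HOMO of partner B to the LUMO of partner A at B3LYP-D3(BJ)/def2-SVP, 6.7 eV, is larger than the gap from the HOMO of partner A to the LUMO of partner B at B3LYP-D3(BJ)/def2-SVP, 6.1 eV.

That leaves the energies. The level is ωB97M-V/def2-TZVP//B3LYP-D3(BJ)/def2-SVP in the gas phase and the energies are given in electronic energy, unless something else is named; a barrier is counted from the separated molecules. For the whole step the calculation gives a -29.7 kcal/mol reaction energy in electronic energy between the separate, relaxed molecules of the two sides at ωB97M-V/def2-TZVP//B3LYP-D3(BJ)/def2-SVP in the gas phase. The saddle point can also be split into the price of bending each partner and what the bent partners get back from each other: the 24.0 kcal/mol of electronic energy to distort partner A, the 13.2 kcal/mol of electronic energy to distort partner B and the electronic interaction energy of -34.8 kcal/mol between them add up to the barrier of 2.4 kcal/mol in electronic energy above the separated molecules at B3LYP-D3(BJ)/def2-SVP in the gas phase.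

Solvent enters through continuum models. For toluene, going from the gas phase to the SMD (solvation model based on density) continuum model of toluene at B3LYP-D3(BJ)/def2-SVP, in electronic energy, raises the barrier, counted from the separated molecules, by 5.2 kcal/mol. For acetonitrile, going from the gas phase to the SMD (solvation model based on density) continuum model of acetonitrile at B3LYP-D3(BJ)/def2-SVP, in electronic energy, raises the barrier, counted from the separated molecules, by 10.3 kcal/mol.

Last comes the height of the barrier in the gas phase, method by method. With the saddle point and the minima on both sides kept as optimised at B3LYP-D3(BJ)/def2-SVP, the barrier in electronic energy above the separated molecules in the gas phase comes to 2.4 kcal/mol at B3LYP-D3(BJ)/def2-SVP, 12.2 kcal/mol at B3LYP/6-31G(d), 5.2 kcal/mol at B3LYP-D3(BJ)/6-31G(d), 6.2 kcal/mol at M06-2X/6-31G(d) and 9.7 kcal/mol at ωB97M-V/def2-TZVP. The blind forecast of 19.0 kcal/mol for the barrier in electronic energy above the separated molecules at ωB97M-V/def2-TZVP//B3LYP-D3(BJ)/def2-SVP in the gas phase was 9.3 kcal/mol too high.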